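`c1ccc([C:6]#[N+:3][N-:5][C:2](c2ccncc2)=[O:8])cc1`

A phenyl ring sits on C6 and a pyridine ring, joined through the carbon across from its nitrogen, sits on C2 in the reaction as drawn: `c1ccc([C:6]#[N+:3][N-:5][C:2](c2ccncc2)=[O:8])cc1>>c1ccc(-[c:6]2[o:8][c:2](-c3ccncc3)[n:5][n:3]2)cc1`. The step drawn here, read from left to right, is a ring closure of an N-acyl nitrile imine to a 1,3,4-oxadiazole.

The reactant is an open chain of five reacting atoms in the order C6, N3, N5, C2, O8. At one end stands C6, which has two neighbours: the phenyl ring and N3, to which it is joined by a triple bond. N3 carries a formal positive charge, and its neighbour N5 carries a formal negative charge. N5 is joined by a single bond to C2. C2 is a carbonyl carbon, and its double bond runs to O8, the other end of the chain, which has C2 as its sole neighbour.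

The product is a neutral molecule with the same atoms as the reactant. C6-O8 forms and joins the two ends of the chain, so a five-membered ring closes. That ring holds one oxygen, two adjacent nitrogens and two carbons, and O8 lies between C6 and C2. The phenyl ring now stands on one ring carbon and the pyridine ring on the other. Written with alternating bonds, the product has N5-C2 as a double bond, so this bond rises to a double bond. C2-O8 drops to a single bond. C6-N3, a triple bond in the reactant, is a double bond in the product.

Every barrier is taken from the reactant at its lowest located minimum; every barrier here is an electronic energy at B3LYP-D3(BJ)/def2-SVP; nothing was optimised in a solvent model: the gas-phase geometries are kept, and the energy in such a model is computed on them as they are. This step has a barrier of 6.7 kcal/mol in the gas phase and one of 8.4 kcal/mol in a conductor-like polarizable continuum model of acetonitrile; the shift with the change of medium is +1.7 kcal/mol. In the class as counted, 134 steps, a median shift of +1.5 kcal/mol is found, and a span of +0.6 kcal/mol to +1.9 kcal/mol for eight of ten; this step is one of the counted; it lies within that span. If a further step of this class is in question, its barrier in the gas phase plus 1.5 kcal/mol stands for the one in the conductor-like model of acetonitrile; the margin that goes with the estimate is 0.9 kcal/mol, the span's greatest distance from the median; the margin is as wide as the shift scatters in the class and says nothing of a model's accuracy; with 0.9 kcal/mol of margin on 1.5 kcal/mol, eight cases of ten share the sign of the shift, while its size runs from +0.6 kcal/mol to +1.9 kcal/mol. Carried out on this step, the rule gives 6.7 kcal/mol plus 1.5 kcal/mol, that is 8.2 kcal/mol; the barrier computed in the conductor-like model of acetonitrile is 8.4 kcal/mol; the two lie 0.2 kcal/mol apart, inside the margin; had nothing been added, 1.7 kcal/mol would lie between the two.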